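Which bonds have to be made and broken between the labelled atoms in the step `CCOc1ccc(-[c:2]2[n:4][n:6][n:8](C)[n:7]2)cc1>>CCOc1ccc([C:2]#[N+:7][N-:8]C)cc1.[N:4]#[N:6]`, and which molecules stand on its two sides? The step drawn here, read from left to right, is a loss of dinitrogen from a 2-substituted tetrazole to a nitrile imine. The bonds to break are C2-N4 and N8-N6. No bond forms between atoms that are apart in the reactant: each link on the product side is already a link of the ring. What is new in the drawing of the product side is a triple bond at C2-N7 and the triple bond of dinitrogen at N6-N4. The reactant `CCOc1ccc(-[c:2]2[n:4][n:6][n:8](C)[n:7]2)cc1` is a tetrazole, a ring of five atoms: the carbon C2 and the four nitrogens N4, N6, N8 and N7. The two bonds to break flank the pair N4 and N6, and their loss frees that pair as the small product, dinitrogen, `[N:4]#[N:6]`. The remaining atoms of the ring open out into the other product, the nitrile imine `CCOc1ccc([C:2]#[N+:7][N-:8]C)cc1`, whose chain runs from C2 through N7 to N8, with a positive formal charge on N7 and a negative formal charge on N8. In the reactant, C2 bears a para-ethoxyphenyl group, a benzene ring with an ethoxy group para to C2, and N8 bears a methyl group; N4, N6 and N7 carry no substituent. The level is B3LYP-D3(BJ)/def2-SVP in the gas phase, for geometries and harmonic frequencies too; the class is one in which one molecule becomes two; a reaction energy here is the product side's energy less the reactant side's, taken between the separate, relaxed molecules of the two sides; 298.15 K, every species an ideal gas at 1 atm. This step's reaction energy: 27.7 kcal/mol in electronic energy, 10.9 kcal/mol in free energy; the correction is -16.8 kcal/mol. -13.3 kcal/mol is the entropy term by itself: splitting one molecule into two trades vibration for translation and rotation; zero-point energy and thermal enthalpy make up the other -3.5 kcal/mol of the correction. Over 8,144 computed steps of every class in which one molecule becomes two (up to 24 non-hydrogen atoms), the middle one of the corrections is -15.1 kcal/mol; four in five stay between -17.1 kcal/mol and -13.3 kcal/mol; so a step of no known class is estimated by its electronic reaction energy less 15.1 kcal/mol, with 2.0 kcal/mol as the margin. The margin is too narrow for some kinds of splitting, though, which take off about 18 kcal/mol. Within the class, over 274 counted steps, the correction has its median at -16.5 kcal/mol; -17.2 kcal/mol to -15.7 kcal/mol holds four of five; this step lies inside that range. The finer rule puts the reaction energy in free energy of a further step of the class at its electronic reaction energy less 16.5 kcal/mol, margin 0.8 kcal/mol (how far that range reaches from its median); neither margin says how accurate a reaction energy is at this level: each measures the spread of the correction. The coarser rule, worked on this step, gives 12.6 kcal/mol where the calculation has 10.9 kcal/mol: 1.7 kcal/mol apart, inside the coarser rule's margin of 2.0 kcal/mol. Worked with the class's median, 27.7 kcal/mol less 16.5 kcal/mol comes to 11.2 kcal/mol, 0.3 kcal/mol from the computed 10.9 kcal/mol, inside the class's margin of 0.8 kcal/mol; on this step the class's rule is the closer of the two.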